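`CC(C)[C:6]#[N+:8][O-:1].C[C:9]#[C:7]C=O`

I start with the ring of five atoms in which the bonds change: C6, N8, O1, C7 and C9. The reaction as drawn is `CC(C)[C:6]#[N+:8][O-:1].C[C:9]#[C:7]C=O>>CC(C)[c:6]1[n:8][o:1][c:7](C=O)[c:9]1C`. The step drawn here, read from left to right, is a 1,3-dipolar cycloaddition of a nitrile oxide to an alkyne.

I read the left side now. One molecule is `CC(C)[C:6]#[N+:8][O-:1]`. Its C6 carries the isopropyl group and is triply bonded to N8. N8 holds the positive charge. O1 is bonded to N8 and holds the negative charge. The other molecule is `C[C:9]#[C:7]C=O`. Its C9 carries a methyl group, its C7 carries the aldehyde group, and a triple bond joins C9 and C7.

Now the right side, `C[c:9]1[c:6](C(C)C)[n:8][o:1][c:7]1C=O`. I walk around its ring: O1, N8, C6, C9, C7, and back to O1. That makes five atoms and five ring bonds. C6 keeps the isopropyl group, C9 keeps the methyl group, and C7 keeps the aldehyde group. Two bonds form: C6-C9 and O1-C7. Each of them joins an atom of one molecule to an atom of the other. The three groups stay attached where they were drawn.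

Two things are open for me: the place of the transition state on the path, and the order of the two new bonds. I fix my terms before I walk the path. Energies are given in electronic energy at B3LYP-D3(BJ)/def2-SVP in the gas phase and a barrier is counted from the complex of the two partners, unless something else is named. The bond orders are of Wiberg's kind, in the IAO basis.

I commit to the overall shape now. The path runs in one stage. Where does the transition state lie? The transition state is reached at 25% of the stretch of the path in which the bonds change. I look at C6-C9 and O1-C7 at that point. At 25% of the stretch of the path in which the bonds change, the electronic energy at B3LYP-D3(BJ)/def2-SVP in the gas phase is 17.2 kcal/mol above the complex of the two partners, with C6-C9 at 2.16 Å (bond order 0.31), O1-C7 at 2.40 Å (0.17). For the climb to this saddle point the calculation gives a 17.2 kcal/mol barrier at B3LYP-D3(BJ)/def2-SVP in the gas phase, in electronic energy, above the complex of the two partners. Beside it stands a 20.2 kcal/mol barrier at ωB97M-V/def2-TZVP//B3LYP-D3(BJ)/def2-SVP in the gas phase, in electronic energy, above the complex of the two partners.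

How far have the two forming bonds come there? Early or late is judged here by the bond orders: on average the two forming bonds have come 20% of their way at the transition state (early under 40%, late over 60%), which makes it early; the place on the way, in per cent of the stretch, is a second measure.

Do C6-C9 and O1-C7 change together or one after the other? Along the path C6-C9 changes before O1-C7. I take each new bond by its label. C6-C9 is half changed at 42% of the stretch of the path in which the bonds change. O1-C7 is half changed at 61% of that stretch.

Now I read C6-C9 and O1-C7 again. At 97% of the stretch of the path in which the bonds change, the electronic energy at B3LYP-D3(BJ)/def2-SVP in the gas phase is 50.3 kcal/mol below the complex of the two partners, with C6-C9 at 1.48 Å (bond order 1.15), O1-C7 at 1.48 Å (1.02). At 97% of that stretch the path is not yet at its end: the energy there lies 24.5 kcal/mol above the minimum at the product end of the path. The step carries a -74.8 kcal/mol reaction energy at B3LYP-D3(BJ)/def2-SVP in the gas phase, in electronic energy, between the minima at the two ends of the path.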